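Question: for the ring closure between `C[N-:5][N+:7]#[C:2]C(F)(F)F` and `C[CH:8]=[CH2:6]`, where on the path does the transition state lie, how high is it, and how do the two new bonds stand to each other there?

Answer. Begin at the reactant end, with every bond as drawn. In the three-atom partner the negatively charged N5 carries a methyl group and is bonded to the positively charged N7. N7 is triply bonded to C2, and C2 carries the trifluoromethyl group. The other partner is propene: C8 bears the methyl group, C6 is the methylene end, and a double bond joins them. The product is `C[N:5]1[N:7]=[C:2](C(F)(F)F)[C@@H:8](C)[CH2:6]1`, a ring of five atoms.

Reading the two sides against each other gives the list of changes. C2-C8 forms. N5-C6 forms. C2-N7 drops to a double bond. C8-C6 drops to a single bond. The carbon with the trifluoromethyl group is thus joined to the methyl-bearing carbon of propene, and the methylated nitrogen to the methylene end. The reacting atoms at the transition state form a ring of five atoms, namely N5, N7, C2, C8 and C6.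

Three things remain open. Does the path hold an intermediate? Where does its top lie? Which of the two new bonds has come further at the top?

Two conventions are needed for what comes next. On bonding, the charges are IAO charges and the bond orders are of Wiberg's kind, in the IAO basis. On energies, unless something else is named, an energy here is an electronic energy at B3LYP-D3(BJ)/def2-SVP in the gas phase, and a barrier is counted from the complex of the two partners.

As for the course of the reaction, the path has a single stage.

Now walk the path and watch the two gaps, from C2 to C8 and from N5 to C6. In the computed profile, 2% into the stretch of the path in which the bonds change, the electronic energy at B3LYP-D3(BJ)/def2-SVP in the gas phase stands at 4.7 kcal/mol above the complex of the two partners; C2-C8 is 2.72 Å long (bond order 0.06), N5-C6 is 2.76 Å long (0.05).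

The next thing to look for is the top of the profile, with the same two gaps and their bond orders. On its place, the transition state comes at 34% of the stretch of the path in which the bonds change. At that spot the molecule looks as follows: 34% into the stretch of the path in which the bonds change, the electronic energy at B3LYP-D3(BJ)/def2-SVP in the gas phase stands at 8.0 kcal/mol above the complex of the two partners; C2-C8 is 2.36 Å long (bond order 0.23), N5-C6 is 2.44 Å long (0.21).

How is this position to be judged? By the calculation's own measure, judged by how far the bond changes have come, the transition state is early.

How do the two new bonds compare here? The computed bond orders say that at the transition state, C2-C8 and N5-C6 are about equally far along.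

Beyond the top each bond has its own midpoint. For the carbon-carbon bond, C2-C8 reaches half of its change at 52% of the stretch of the path in which the bonds change. For the nitrogen-carbon bond, N5-C6 reaches half of its change at 57% of that stretch.

How high is the step? The optimised path has an 8.0 kcal/mol barrier in electronic energy above the complex of the two partners at B3LYP-D3(BJ)/def2-SVP in the gas phase. A single-point energy on the same geometries yields an 11.2 kcal/mol barrier in electronic energy above the complex of the two partners at ωB97M-V/def2-TZVP//B3LYP-D3(BJ)/def2-SVP in the gas phase.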